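In the nitrile sulfide `COC(=O)[C:3]#[N+:2][S-:6]`, the carbon C3 carries a methyl ester group through its carbonyl carbon and is triply bonded to N2. N2 bears the formal positive charge and links C3 to the terminal sulfur S6, which bears the formal negative charge and has no further substituent. In `FC(F)(F)Oc1ccc([C:9]#[N:7])cc1`, the cyano carbon C9 stands directly on a benzene ring with a trifluoromethoxy group para to it, and the cyano nitrogen N7 is a terminal atom, triply bonded to C9. The reaction as drawn is `COC(=O)[C:3]#[N+:2][S-:6].FC(F)(F)Oc1ccc([C:9]#[N:7])cc1>>COC(=O)[c:3]1[n:2][s:6][c:9](-c2ccc(OC(F)(F)F)cc2)[n:7]1`. The step drawn here, read from left to right, is a 1,3-dipolar cycloaddition of a nitrile sulfide to a cyano group. The chain of C3, N2 and S6 has C3 and S6 as its ends, and these two atoms meet the two atoms of the cyano group. Two bonds form: C3-N7 joins the ester-bearing carbon to the cyano nitrogen, and S6-C9 joins the sulfur to the cyano carbon. C3-N2 and N7-C9, each drawn triple in its reactant, become bonds of a new ring. The product is neutral at every atom, the formal charges on N2 and S6 being gone. Its new five-membered ring holds C3, N2, S6, C9 and N7: C3 now bears the ester group and two ring nitrogens, C9 bears the substituted benzene ring, the sulfur and N7. One level throughout, B3LYP-D3(BJ)/def2-SVP, gas phase, geometries and harmonic frequencies included; in this class two molecules meet at the saddle point; each barrier is taken from the separated molecules. Vibrations keep half a quantum each even at absolute zero: the zero-point energy; its change on the way to the saddle point goes into the barrier. With zero-point energy the barrier of this step reads 5.0 kcal/mol, in electronic energy 4.6 kcal/mol: they differ by the correction, +0.4 kcal/mol. 38 of this class's steps give a median correction of +0.9 kcal/mol; their middle four fifths span +0.6 kcal/mol to +1.3 kcal/mol; the step told here lies under that range. Once 0.9 kcal/mol was added, the electronic barrier came within the margin, 0.4 kcal/mol, of the barrier with zero-point energy in at least four of five counted steps; estimate a further step likewise. Here: 4.6 kcal/mol plus 0.9 kcal/mol makes 5.5 kcal/mol, against 5.0 kcal/mol computed: 0.5 kcal/mol apart, outside the margin.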